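Look at the two reactants as drawn, `[CH2:2]=[CH:9][C@@H:1](CC(C)C)[O:7][C:3](=[CH2:6])C` and `[CH2:2]=[CH:9][C@@H:1]([O:7][C:3](=[CH2:6])C)c1ccco1`. In both, the oxygen O7 joins C1 to C3, and C3 carries a methyl group and the methylene end C6. C1 also carries a vinyl group, made up of C9 and C2. One group on C1 varies: an isobutyl chain in one reactant, a 2-furyl ring in the other. Where does that group sit? Right on a reacting atom. O7-C1 breaks, C6-C2 forms, C3-C6 and C2-C9 drop to single bonds, and C1-C9 and C3-O7 rise to double bonds in the product. The reacting atoms form a ring of six atoms, in a chair, at the transition state.

What would you predict from the structures alone? The forecaster reasoned that the bond to oxygen would break ahead of the new carbon-carbon bond. It pictured C1 carrying a partial positive charge at the transition state. The 2-furyl ring should donate into that centre and conjugate with the emerging C1-C9 double bond. The isobutyl group would offer only weak donation. The forecaster concluded that the 2-furyl member would have the lower barrier, and it guessed a definite gap between the two.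

Barriers are counted from the reactant at its lowest located minimum; unless something else is named they are given in electronic energy, in the gas phase, at ωB97M-V/def2-TZVP//B3LYP-D3(BJ)/def2-SVP. On the direction, the blind forecast that the 2-furyl member would have the lower barrier holds: the barrier in electronic energy above the reactant at its lowest located minimum at ωB97M-V/def2-TZVP//B3LYP-D3(BJ)/def2-SVP in the gas phase for the isobutyl member, 34.7 kcal/mol, is higher than that for the 2-furyl member, 30.6 kcal/mol. The blind forecast of 3.0 kcal/mol for the gap by which the 2-furyl member would lie below the other, both barriers taken in electronic energy above the reactant at its lowest located minimum at ωB97M-V/def2-TZVP//B3LYP-D3(BJ)/def2-SVP in the gas phase, came out 1.1 kcal/mol too small, which counts as a hit. In the calculation, the barrier in electronic energy above the reactant at its lowest located minimum at ωB97M-V/def2-TZVP//B3LYP-D3(BJ)/def2-SVP in the gas phase of the isobutyl member lies 4.1 kcal/mol above that of the 2-furyl member.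

Now go into the two transition states. Bond orders are Wiberg bond orders in the IAO basis and charges are IAO charges, at B3LYP-D3(BJ)/def2-SVP. Which bond do you ask about first? The one on the changed carbon, O7-C1, and it comes with three atoms of the ring: the two members are about the same in the share of its change in bond order that O7-C1 has made, the charge on C6, the charge on O7 and the charge on C2, all at the transition state. Then comes the forming bond, C6-C2: the share of its change in bond order that C6-C2 has made at the transition state of the 2-furyl member, 23%, is smaller than that at the transition state of the isobutyl member, 30%. How do the two bonds stand within each member? At the transition state of the 2-furyl member, O7-C1 is further along than C6-C2, and at the transition state of the isobutyl member, C6-C2 is less advanced than O7-C1.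

What sits on C1 itself? The charge on C1 at the transition state of the 2-furyl member, -0.01 e, is more negative than that at the transition state of the isobutyl member, 0.03 e. And where does the step end? The reaction energy in electronic energy between the separate, relaxed molecules of the two sides at ωB97M-V/def2-TZVP//B3LYP-D3(BJ)/def2-SVP in the gas phase for the 2-furyl member, -24.1 kcal/mol, is lower than that for the isobutyl member, -18.9 kcal/mol. Last, here is a second pair of barriers for you to set beside the first: the barrier in electronic energy above the reactant at its lowest located minimum at B3LYP-D3(BJ)/def2-SVP in the gas phase for the 2-furyl member, 21.8 kcal/mol, is lower than that for the isobutyl member, 28.4 kcal/mol.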